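What sits on the reacting atoms can be read straight off the drawing: `O=[C:4]1[CH2:5][C@@:7](c2ccccn2)(C(F)(F)F)[O:9]1>>O=[C:4]=[CH2:5].FC(F)(F)[C:7](c1ccccn1)=[O:9]`. The reactant `O=[C:4]1[CH2:5][C@@:7](c2ccccn2)(C(F)(F)F)[O:9]1` is a ring ester of four atoms, closed through C4, C5, C7 and O9. C7 carries two groups beyond its ring bonds: a trifluoromethyl group and a pyridine ring, joined through the carbon next to the ring nitrogen. The three fluorines are on the carbon bonded to C7, and the pyridine nitrogen stands two bonds away from C7. With four different neighbours, C7 is the one stereocentre of the reactant. C5 is a plain methylene, with two hydrogens and nothing else beyond its ring bonds. C4 is the carbonyl carbon of the ester, with its carbonyl oxygen outside the ring. O9 is the ring oxygen, bonded to C4 on one side and to C7 on the other.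

As drawn, from left to right, this step is a [2+2] cycloreversion of a beta-lactone to a ketene and a carbonyl compound.

Reading from left to right, two ring bonds break, and they share no atom: C5-C7 breaks and O9-C4 breaks. The other two ring bonds stay in place. C5-C4 rises to a double bond, and C7-O9 rises to a double bond. No new link between atoms appears: every pair of atoms bonded in the products is already bonded in the reactant. C4 and C5 leave as the ketene `[CH2:5]=[C:4]=O`. There C4 keeps its carbonyl oxygen and has a double bond on each side, and C5 keeps its two hydrogens. C7 and O9 leave as the ketone `[O:9]=[C:7](c1ccccn1)C(F)(F)F`, whose carbonyl carbon is C7 and whose carbonyl oxygen is O9, the ring oxygen of the reactant. The two oxygens of the reactant therefore end up in different products. C7 still carries the trifluoromethyl group and the pyridine ring, and none of the bonds inside those two groups changes. C7 has only three neighbours in the ketone, so the stereocentre of the reactant is gone.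

At B3LYP-D3(BJ)/def2-SVP in the gas phase: electronic energies, counted from the minimum at the reactant end of the path; a bond's progress is the share made of its change in Wiberg bond order between the path's two ends. This step's barrier is 54.8 kcal/mol and its reaction energy +27.1 kcal/mol. The saddle point in numbers: C5-C7 2.14 Å (bond order 0.38) and O9-C4 1.90 Å (bond order 0.35). The 143 steps of its class, computed alike, have a median of 62% for how far the two breaking bonds have come at the saddle point, and eight of ten lie between 55% and 68%; here it is 63% on the mean: this step lies inside that span. Of these steps the half with a reaction energy of +25.4 kcal/mol or under has its saddle points at a median of 57%, the other half at 65%: in this class the bonds have come less far at the saddle points of the less uphill steps; this step is of the more uphill half. Three classes computed alike, in the order of their median reaction energies, each with that median and with the median of how far the bonds have come at its saddle points: 405 steps of the kind a 1,3-dipolar cycloaddition of a sulfine (a thiocarbonyl oxide) to an alkyne: -57.5 kcal/mol, 30%; 434 steps of the kind a 1,3-dipolar cycloaddition of an azide to an alkene: -21.0 kcal/mol, 35%; this step's own class, 143 steps: +25.4 kcal/mol, 62%. Within 7 points of the median of this step's class: there lie eight of ten or more of its steps, and so much a next step of the class has to allow for; less far the less uphill that next step is. At the more reliable ωB97M-V/def2-TZVP the median reaction energy for the 1,3-dipolar cycloaddition of a sulfine to an alkyne would be about -50 kcal/mol in place of -57.5 kcal/mol.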